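The question: in the step `COC(=O)[c:1]1c(=O)o[cH:2][cH:3][cH:7]1.c1cc([CH:9]=[CH2:8])cs1>>COC(=O)[C@@:1]12C(=O)O[C@@H:2]([CH:3]=[CH:7]1)[CH2:8][C@H:9]2c1ccsc1`, which bonds change, in what sequence, and how high is the barrier?

C1 carries the ester group and is bonded to the lactone carbonyl carbon and to C7. C2 is bonded to the ring oxygen and to C3, and C3 is bonded to C7. On the other partner, C9 bears the thiophene ring and C8 is the methylene end of the vinyl group. Two bonds form, C1-C9 and C2-C8. C9-C8, C1-C7 and C2-C3 drop to single bonds, and C7-C3 rises to a double bond. The step drawn here, read from left to right, is a Diels-Alder reaction of a 2-pyrone with an alkene.

The forecaster reasoned that the pyrone would be the poor partner in electron terms, given its lactone carbonyl and the ester on C1. The vinyl group on the thiophene should be the good donor. The forecaster argued that the donor end C8 should seek C2 as the most electron-poor terminus. C2-C8 should then stand ahead of C1-C9 at the transition state. The forecaster assumed that the conjugated framework would keep both termini engaged, so both bonds should form in one passage over one saddle. The forecaster judged that the lactone ring would exact a price in the barrier, and that the match of the partners would offset it. The transition state should lie in a central position on the path.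

Two conventions apply to the path from here on. The level is B3LYP-D3(BJ)/def2-SVP in the gas phase and the energies are given in electronic energy, unless something else is named; a barrier is counted from the complex of the two partners. By bond order is meant the Wiberg bond order in the IAO basis, by charge the IAO charge.

Consider the atom pairs C1-C9 and C2-C8: at 3% of the stretch of the path in which the bonds change the electronic energy at B3LYP-D3(BJ)/def2-SVP in the gas phase is 8.3 kcal/mol above the complex of the two partners, with C1-C9 at 2.88 Å (bond order 0.03), C2-C8 at 2.55 Å (0.08).

Where does the transition state lie? The transition state comes at 36% of the stretch of the path in which the bonds change. The blind forecast that the transition state would be central does not hold: judged by how far the bond changes have come at the transition state, 36% on average (under 40% early, over 60% late), the transition state is early; the per cent of the stretch says where it lies on the way, which is another measure.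

How high is the barrier? The calculation gives a barrier in electronic energy above the complex of the two partners at ωB97M-V/def2-TZVP//B3LYP-D3(BJ)/def2-SVP in the gas phase that comes to 22.9 kcal/mol. On the path itself the climb comes out as a barrier in electronic energy above the complex of the two partners at B3LYP-D3(BJ)/def2-SVP in the gas phase that comes to 19.4 kcal/mol. The blind forecast of 21.0 kcal/mol for the barrier in electronic energy above the complex of the two partners at B3LYP-D3(BJ)/def2-SVP in the gas phase was 1.6 kcal/mol too high, which counts as a hit.

In which sequence do C1-C9 and C2-C8 change? The blind forecast that C2-C8 would change before C1-C9 along the path holds: along the path C2-C8 changes before C1-C9. C2-C8 is half changed at 35% of the stretch of the path in which the bonds change, and C1-C9 is half changed at 66% of that stretch. As to the shape of the path, the blind forecast that the path would run in one stage holds: along the path the bonds change in one stage.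

Then look again at C1-C9 and C2-C8: at 50% of the stretch of the path in which the bonds change the electronic energy at B3LYP-D3(BJ)/def2-SVP in the gas phase is 15.7 kcal/mol above the complex of the two partners, with C1-C9 at 2.56 Å (bond order 0.29), C2-C8 at 1.71 Å (0.79).

At 50% of that stretch the path is not yet at its end: the energy there lies 29.4 kcal/mol above the minimum at the product end of the path. Over the whole step the calculation arrives at a reaction energy of -13.7 kcal/mol in electronic energy between the minima at the two ends of the path at B3LYP-D3(BJ)/def2-SVP in the gas phase. B3LYP-D3(BJ)/def2-SVP puts this step's reaction energy too high: on the same geometries ωB97M-V/def2-TZVP gives -22.2 kcal/mol.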